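The reactant end of the path is the free sulfonium ylide `[CH2-:1][S@+:3]([CH2:7][CH3:9])[C:4](F)(F)F`. Its sulfur atom S3 bears a formal positive charge and three carbon substituents: the trifluoromethyl group through C4, the methylene carbon C1 with its formal negative charge, and an ethyl group attached through C7. The methyl end of that ethyl group is C9, and one of its hydrogens is named H9. The two products as drawn are the sulfide `[CH3:1][S:3][C:4](F)(F)F`, in which C1 is a methyl carbon, and the alkene `[CH2:7]=[CH2:9]`, made of C7 and C9. The whole step, with its labels, is `F[C:4](F)(F)[S@+:3]([CH2-:1])[CH2:7][CH3:9]>>F[C:4](F)(F)[S:3][CH3:1].[CH2:7]=[CH2:9]`. The step drawn here, read from left to right, is an alpha',beta elimination of a free sulfonium ylide over five centres, the ylide carbon taking the beta hydrogen, giving an alkene and a sulfide.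

Reading the two sides against each other, H9 passes from C9 to C1, so H9-C1 forms and H9-C9 breaks. C7-S3 also breaks, and C9-C7 rises to a double bond. The formal charges on S3 and C1 are gone on the product side, and S3 stays bonded to C1 and C4. In the reactant, C1 and C9 are separated by S3 and C7, so the chain H9, C9, C7, S3, C1 links the atom that moves to the atom that receives it. What is open is where the transition state lies, how high it stands, and how the changes in these bonds are ordered along the path.

The answers come from a calculation in which the level is B3LYP-D3(BJ)/def2-SVP in the gas phase and the energies are given in electronic energy, unless something else is named; a barrier is counted from the minimum at the reactant end of the path. Throughout, by bond order is meant the Wiberg bond order in the IAO basis. Where does the transition state lie? The transition state comes at 58% of the stretch of the path in which the bonds change. The bonds to read there are H9-C1 and H9-C9, and beside them C7-S3: 58% into the stretch of the path in which the bonds change, the electronic energy at B3LYP-D3(BJ)/def2-SVP in the gas phase stands at 12.8 kcal/mol above the minimum at the reactant end of the path; H9-C1 is 1.69 Å long (bond order 0.27), H9-C9 is 1.22 Å long (0.68), C7-S3 is 2.35 Å long (0.41). For this saddle point the calculation gives a barrier of 12.8 kcal/mol in electronic energy above the minimum at the reactant end of the path at B3LYP-D3(BJ)/def2-SVP in the gas phase. Beside it stands a barrier of 20.9 kcal/mol in electronic energy above the minimum at the reactant end of the path at ωB97M-V/def2-TZVP//B3LYP-D3(BJ)/def2-SVP in the gas phase.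

How far have the three forming and breaking bonds come at the transition state? The three forming and breaking bonds have made 37% of their change in bond order at the transition state, on average: by that measure (under 40% early, over 60% late) it is early; where it lies on the way, in per cent of the stretch, is another measure. Do H9-C9 and H9-C1 change one after the other or at one time? Along the path H9-C9 and H9-C1 change together. How do they stand at the transition state? H9-C9 and H9-C1 are about equally far along at the transition state. And where is C7-S3 at that point? At the transition state, H9-C1 is less advanced than C7-S3, and at the transition state, C7-S3 is further along than H9-C9. The path has a single stage.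

The bonds to read once more are H9-C1, H9-C9 and C7-S3: 100% into the stretch of the path in which the bonds change, the electronic energy at B3LYP-D3(BJ)/def2-SVP in the gas phase stands at 21.4 kcal/mol below the minimum at the reactant end of the path; H9-C1 is 1.10 Å long (bond order 0.91), H9-C9 is 2.08 Å long (0.04), C7-S3 is 2.66 Å long (0.07). The point at 100% of that stretch is not the path's end: its energy stands 13.0 kcal/mol above the minimum at the product end of the path. The step has a reaction energy of -34.4 kcal/mol in electronic energy between the minima at the two ends of the path at B3LYP-D3(BJ)/def2-SVP in the gas phase.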